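`CC(C)O[C:7]1=[C:1](C)[C@H:9]2CC[C@@H:4]1[C:8]2=[O:2]>>CC(C)O[C:7]1=[CH:4]CC[CH:9]=[C:1]1C.[C-:8]#[O+:2]`

`C[C:1]1=[C:7](c2cccc(F)c2)[C@@H:4]2CC[C@H:9]1[C:8]2=[O:2]>>C[C:1]1=[CH:9]CC[CH:4]=[C:7]1c1cccc(F)c1.[C-:8]#[O+:2]`

Each of the two reactions drawn here, read from left to right, is a cheletropic loss of carbon monoxide from a cyclic ketone to a diene.

One group separates the two starting ketones: the isopropoxy member carries an isopropoxy group on C7, and the 3-fluorophenyl member carries a 3-fluorophenyl ring there. The isopropoxy group is joined to C7 through its oxygen; the 3-fluorophenyl ring is joined through a ring carbon, with the fluorine meta to that carbon. The rest of the drawing is common to both.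

Each molecule is a bridged bicyclic ketone. C4 and C9 are the bridgehead carbons, and three bridges link them: the carbonyl carbon C8, which bears O2; a two-carbon bridge of C7 and C1, joined by a double bond; and a bridge of two methylene groups. C1 bears a methyl group.

In both reactions two bonds break, C4-C8 and C9-C8, and the carbonyl bridge leaves as carbon monoxide, with C8 and O2 still joined as their double bond rises to a triple bond. In the remaining ring, C4-C7 rises to a double bond, C1-C9 rises to a double bond, and C7-C1 drops to a single bond.

C7 is an end of neither breaking bond. It is bonded directly to C4, so the changed group sits next to an atom that loses a bond.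

Besides carbon monoxide, each reaction gives a six-membered ring with two conjugated double bonds, carrying the methyl group and the changed group on neighbouring ring carbons.

The barriers are given in electronic energy, in the gas phase; at 1.0 kcal/mol or less a gap counts as too close to call; the geometries come from B3LYP-D3(BJ)/def2-SVP for both levels; the two barriers have the same kind of zero: the reactant at its lowest located minimum.

At M06-2X/def2-TZVP the calculation gives 35.6 kcal/mol for the isopropoxy member and 37.0 kcal/mol for the 3-fluorophenyl member: the two lie 1.4 kcal/mol apart, and the isopropoxy member has the lower barrier.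

At ωB97M-V/def2-TZVP one finds a barrier of 38.2 kcal/mol for the isopropoxy member and of 39.3 kcal/mol for the 3-fluorophenyl member: the isopropoxy member has the lower barrier, by 1.1 kcal/mol.

Between M06-2X/def2-TZVP and ωB97M-V/def2-TZVP the two barriers move by +2.6 kcal/mol (the isopropoxy member) and +2.3 kcal/mol (the 3-fluorophenyl member); the gap, the 3-fluorophenyl member's barrier less the isopropoxy member's, goes from +1.4 kcal/mol to +1.1 kcal/mol: a move of 0.3 kcal/mol.

Taking the counted pairs of the class together, 320 pairs of 264 reactions, a gap moves by 0.2 kcal/mol in the median where a barrier moves by 2.4 kcal/mol (sizes alone), and by 0.4 kcal/mol or less in eight pairs of ten; of the 144 pairs whose gap is called at M06-2X/def2-TZVP, the order at ωB97M-V/def2-TZVP is the same in 123, the reverse in none and too close to call in 21; the count takes in this pair too.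

Should a further pair of this class come up, take the gap at M06-2X/def2-TZVP as the estimate of the gap at ωB97M-V/def2-TZVP, usually to within 0.4 kcal/mol; against a gap's 0.2 kcal/mol, a barrier's own median move is 2.4 kcal/mol: twice as much or more; these numbers are on the change of level alone, not on how true either level is.

Worked on this pair: a move of 0.3 kcal/mol, within the allowance of 0.4 kcal/mol; and the order stands: the lower barrier is the isopropoxy member's at M06-2X/def2-TZVP and at ωB97M-V/def2-TZVP.

How often such an estimate holds was counted on some computed cases of the class; for further cases it may hold less often.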